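How high is the barrier in `COC(=O)c1ccc([C:1]([O:6][CH2:4][CH:2]=[CH2:5])=[CH2:7])cc1>>COC(=O)c1ccc([C:1](=[O:6])[CH2:7][CH2:5][CH:2]=[CH2:4])cc1`, and what does its transition state look like?

The forecaster's first thought on seeing these structures was that the allyl fragment would migrate from O6 to the end carbon C7 through one cyclic transition state.

Let us read the drawing slowly. C1 carries three things: the benzene ring, O6 and a double bond to C7. The ring bears an ester group opposite C1. O6 is joined to C4, C4 is joined to C2, and C2 carries a double bond to C5. So C7 and C5 are the two ends of a chain of six atoms: C7, C1, O6, C4, C2, C5. Going from left to right in the drawing, O6-C4 breaks and C7-C5 forms. C1-O6 rises to a double bond, and so does C4-C2. C7-C1 drops to a single bond, and so does C2-C5.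

The step drawn here, read from left to right, is a Claisen-type [3,3]-sigmatropic rearrangement of an allyl vinyl or allyl aryl ether, sulfide or amine.

Next the forecaster thought about the substituents. The forecaster reasoned that O6 would take on carbonyl character at the transition state while C7-C1 would lose double-bond character. It reasoned that an aryl group on C1 could conjugate with the carbonyl taking shape and share out the partial charges, so the barrier should come down. It expected the ester group to pull electrons away and to damp this help slightly. The forecaster concluded that the aryl group would still make the step easier than in the unsubstituted ether. The forecaster assumed that the bare allyl part would disturb neither C2 nor C4. The forecaster guessed a definite value for the barrier.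

For the geometry, the forecaster pictured a stretched O6-C4 and a C7-C5 that would still be long. It guessed a length for each of these two bonds. It expected the geometry to be balanced, and it concluded that the transition state would be central.

Now let us take the calculation item by item, starting with the course of the step. Along the path the bonds change in one stage.

A word on the energies comes next: what follows is enthalpy at ωB97M-V/def2-TZVP on geometries from B3LYP-D3(BJ)/def2-SVP in the gas phase wherever nothing else is named, with each barrier counted from the reactant at its lowest located minimum.

How high is the climb, then? In the calculation, keeping the structures of the saddle point and of the minima on both sides as B3LYP-D3(BJ)/def2-SVP gave them, the barrier in enthalpy above the reactant at its lowest located minimum in the gas phase is 22.7 kcal/mol at B3LYP-D3(BJ)/def2-SVP, 27.3 kcal/mol at M06-2X/6-311+G(d,p), 28.4 kcal/mol at M06-2X/def2-TZVP, 24.2 kcal/mol at PBE0-D3(BJ)/def2-TZVP and 27.8 kcal/mol at ωB97M-V/def2-TZVP. The blind forecast of 26.0 kcal/mol for the barrier in enthalpy above the reactant at its lowest located minimum at ωB97M-V/def2-TZVP//B3LYP-D3(BJ)/def2-SVP in the gas phase lies 1.8 kcal/mol under the calculated value and counts as a hit.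

The step as a whole comes with a reaction energy in enthalpy between the separate, relaxed molecules of the two sides at ωB97M-V/def2-TZVP//B3LYP-D3(BJ)/def2-SVP in the gas phase that comes to -19.3 kcal/mol.

Now for your second question, the transition state. The six reacting atoms form a ring at the saddle point, and its shape is a chair: they lie roughly as in the chair form of cyclohexane, not as in its boat form.

Take the lengths one bond at a time. For the bond that forms, the path ends with a C7-C5 distance of 1.55 Å at the product end of the path, and it passes through a C7-C5 distance of 2.30 Å at the transition state. The forecast of 2.26 Å for C7-C5 is 0.04 Å shorter than the calculated value and counts as a hit.

The bond that breaks starts the path with an O6-C4 distance of 1.43 Å at the reactant end of the path and passes through an O6-C4 distance of 1.87 Å at the transition state. The forecast of 1.95 Å for O6-C4 is 0.08 Å longer than the calculated value and counts as a hit.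

Bond orders and charges come next, and bond orders are Wiberg bond orders in the IAO basis and charges are IAO charges, at B3LYP-D3(BJ)/def2-SVP.

Stay with the same two bonds for a moment. The optimised structure has a C7-C5 bond order of 0.33 at the transition state and an O6-C4 bond order of 0.48. Two other ring bonds come with a C1-O6 bond order of 1.32 and a C4-C2 bond order of 1.35. The remaining two come with a C7-C1 bond order of 1.47 and a C2-C5 bond order of 1.55.

Now look at the atoms themselves. Those of the bond that breaks open with a charge of -0.36 e on O6 at the reactant end of the path and a charge of -0.04 e on C4. They then carry a charge of -0.42 e on O6 at the transition state and a charge of -0.12 e on C4. Those of the bond that forms open with a charge of -0.34 e on C7 at the reactant end of the path and a charge of -0.28 e on C5. They then carry a charge of -0.30 e on C7 at the transition state and a charge of -0.22 e on C5.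

That leaves the look of the transition state as a whole, so ask how far the bonds have come. C7-C5 has made 34% of its change in bond order, and O6-C4 has made 48% of its change in bond order. The two forming and breaking bonds have made 41% of their change in bond order on average. The blind forecast that the transition state would be central holds: the transition state is central.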